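In `[cH:9]1[cH:4][cH:1][n:8]([CH3:6])[cH:3]1>>[CH:9]1=[CH:4][C@H:1]([CH3:6])[N:8]=[CH:3]1`, C6-C1 forms and C6-N8 breaks. The methyl group C6 starts on the nitrogen N8 and ends on the carbon C1, and these two atoms are neighbours in a ring of five atoms, C9, C4, C1, N8 and C3, that stays closed from one end to the other.

The ring bonds change as well. N8-C3 rises to a double bond. C9-C4 rises to a double bond too. C4-C1 drops to a single bond, and C3-C9 drops to a single bond. C1 ends with a hydrogen, a methyl group and two ring neighbours, and it is a stereocentre as drawn in `C[C@H]1C=CC=N1`.

What remains open is a matter of energy. How high does the saddle point of this shift stand, and how much does that figure differ from one level of theory to another? The saddle point and the minima on both sides were optimised at B3LYP-D3(BJ)/def2-SVP in the gas phase; each other level is a single point on those structures. Energies are given in electronic energy at B3LYP-D3(BJ)/def2-SVP in the gas phase, unless something else is named, and a barrier is counted from the minimum at the reactant end of the path.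

Begin with the shifts, level by level. What does the dispersion term do to the barrier? At B3LYP-D3(BJ)/def2-SVP, in electronic energy, the D3(BJ) dispersion term moves the barrier, counted from the minimum at the reactant end of the path, by 0.4 kcal/mol, which counts as about the same.

And the step to ωB97M-V/def2-TZVP, with another functional and another basis set? In electronic energy in the gas phase, the change from B3LYP-D3(BJ)/def2-SVP to ωB97M-V/def2-TZVP//B3LYP-D3(BJ)/def2-SVP lowers the barrier, counted from the minimum at the reactant end of the path, by 3.2 kcal/mol.

How high, then, is the barrier at each level? The passage of the methyl group from N8 to C1 meets a barrier in electronic energy above the minimum at the reactant end of the path at B3LYP-D3(BJ)/def2-SVP in the gas phase that comes to 65.2 kcal/mol. Next in the same order comes a barrier in electronic energy above the minimum at the reactant end of the path at B3LYP/def2-SVP//B3LYP-D3(BJ)/def2-SVP in the gas phase that comes to 65.5 kcal/mol. The third figure is a barrier in electronic energy above the minimum at the reactant end of the path at ωB97M-V/def2-TZVP//B3LYP-D3(BJ)/def2-SVP in the gas phase that comes to 62.0 kcal/mol.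

One question is left: how far apart do the minima at the two ends of the path lie? Going from `Cn1cccc1` to `C[C@H]1C=CC=N1` brings a reaction energy of 13.3 kcal/mol in electronic energy between the minima at the two ends of the path at B3LYP-D3(BJ)/def2-SVP in the gas phase. Next comes a reaction energy of 13.5 kcal/mol in electronic energy between the minima at the two ends of the path at B3LYP/def2-SVP//B3LYP-D3(BJ)/def2-SVP in the gas phase. The list ends with a reaction energy of 9.9 kcal/mol in electronic energy between the minima at the two ends of the path at ωB97M-V/def2-TZVP//B3LYP-D3(BJ)/def2-SVP in the gas phase.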